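Which bonds between the labelled atoms are gone and which are new on the product side of `FC(F)(F)[C:6]1=[C:7](c2ccc(Cl)cc2)[C@H:8]2CC[C@@H:2]1[C:3]2=[O:5]>>[O+:5]#[C-:3].FC(F)(F)[C:6]1=[CH:2]CC[CH:8]=[C:7]1c1ccc(Cl)cc1`, and what is each molecule?

As drawn, C6 bears a trifluoromethyl group and C7 bears a phenyl ring with chlorine in the para position. C2 stands next to C6 and C8 next to C7, each of these two carbons bears one hydrogen, and the carbonyl carbon C3 is bonded to both.

As drawn, from left to right, this step is a cheletropic loss of carbon monoxide from a cyclic ketone to a diene.

The left side is one molecule, the bicyclic ketone: a six-membered carbocycle with one double bond, spanned by a one-carbon carbonyl bridge. The right side holds two molecules: carbon monoxide, `[C-]#[O+]`, and the diene `FC(F)(F)C1=CCCC=C1c1ccc(Cl)cc1`, a six-membered ring with two double bonds.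

Two bonds break, C8-C3 and C2-C3. C3-O5, a double bond in the ketone, is drawn as a triple bond on the product side, with a negative charge on C3 and a positive charge on O5. In the six-membered ring, C8-C7 rises to a double bond, C6-C2 rises to a double bond, and C7-C6 drops to a single bond. No bond forms between atoms that are unbonded in the ketone. The trifluoromethyl group and the chlorophenyl ring stand on C6 and C7, the inner carbons of the diene unit, and C2 and C8 are its outer carbons. The stereocentres drawn at C2 and C8 in the ketone are gone in the diene.

A single level serves throughout, B3LYP-D3(BJ)/def2-SVP in the gas phase, for geometries and harmonic frequencies too; in this class one molecule becomes two; both reaction energies are taken between the separate, relaxed molecules of the two sides, the reactant side's energy being taken off the product side's. The correction of this step is -4.1 kcal/mol: its reaction energy is 12.7 kcal/mol in electronic energy and 8.6 kcal/mol with zero-point energy. Splitting one molecule into two turns some vibrations into free motion; each vibration holds zero-point energy even at absolute zero, and the product side carries less of that energy. Leaving the class aside and counting all 8,144 computed steps in which one molecule becomes two, none larger than 24 non-hydrogen atoms, the middle one of the corrections is -3.8 kcal/mol; four in five stay between -5.0 kcal/mol and -2.4 kcal/mol; where no class is known, take 3.8 kcal/mol off the electronic reaction energy and keep a margin of 1.4 kcal/mol. Within the class, over 454 counted steps, the correction has its median at -4.1 kcal/mol; -4.3 kcal/mol to -3.8 kcal/mol holds four of five; this step's own correction lies inside that range. To estimate the reaction energy with zero-point energy of a further step of this class, take 4.1 kcal/mol off its electronic reaction energy and allow 0.3 kcal/mol, as far as that range reaches from the median; a margin here is on the correction alone, not on the reaction energy's own accuracy. On this step, by the count of molecules alone, 12.7 kcal/mol less 3.8 kcal/mol gives 8.9 kcal/mol, 0.3 kcal/mol from the computed 8.6 kcal/mol: inside the count's margin of 1.4 kcal/mol. With the class's median, 12.7 kcal/mol less 4.1 kcal/mol, the estimate for this step, 8.6 kcal/mol, meets the computed value to the tenth; on this step the class's rule is the closer of the two. This step's electronic reaction energy is better taken from ωB97M-V/def2-TZVP, which on the same geometries gives +8.2 kcal/mol.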